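Student: What has to happen to the bonds in `Clc1ccc([C:2]2=[CH:7][C@H:6]([SiH3:9])[CH:8]=[CH:3]2)cc1>>Clc1ccc([C:2]2=[CH:3][C@@H:8]([SiH3:9])[CH:6]=[CH:7]2)cc1`, and what barrier does this step have?

Tutor: Si9-C8 has to be made and Si9-C6 has to be broken. The step drawn here, read from left to right, is a [1,5]-sigmatropic shift of a silyl group around a cyclopentadiene ring. Take the reactant in the drawing, atom by atom. Its five-membered carbon ring runs C2, C7, C6, C8, C3, and C3 closes back onto C2. Two ring bonds are drawn double, C2-C7 and C8-C3. C6 stands between them as the one saturated ring carbon, and it bears the silyl group, through Si9, and one hydrogen. Si9 bears three hydrogens. C7, C8 and C3 each bear one hydrogen. C2 bears no hydrogen: it bears a phenyl ring with a chlorine para to the point of attachment.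

C6 and C8 are direct neighbours in the ring, and that ring bond stays as drawn. So the silyl group passes to the adjacent carbon, and the ring's double bonds have to be redrawn with it. C6-C7 rises to a double bond. C3-C2 rises to a double bond. C8-C3 drops to a single bond. C2-C7 drops to a single bond.

New in the product is a saturated C8 that bears Si9 and one hydrogen, with C6 now a ring carbon of a double bond, bearing one hydrogen. Read without its labels, the product has the same constitution as the reactant and the opposite configuration at the carbon that bears silicon: the two are enantiomers.

Counted from the reactant at its lowest located minimum: electronic energies, gas phase, geometries from B3LYP-D3(BJ)/def2-SVP throughout. This step's barrier reads 11.8 kcal/mol at M06-2X/def2-TZVP and 12.8 kcal/mol at ωB97M-V/def2-TZVP, a move by +1.0 kcal/mol. Over 212 steps of the class, computed alike, that change has a median of +1.0 kcal/mol; its middle eight tenths run from +0.7 kcal/mol to +1.1 kcal/mol: this step lies inside that span. What to allow for on a next step of this class computed alike: 0.3 kcal/mol around the barrier at M06-2X/def2-TZVP with the class's median added, as in eight of ten or more of these steps. Held against this step: the sum, 12.8 kcal/mol, lies 0.0 kcal/mol from the barrier at ωB97M-V/def2-TZVP, 12.8 kcal/mol: inside the allowance.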